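The task is to trace the reaction `C[C:1]1=[CH:4][CH2:13][CH2:6][CH:7]=[C:3]1C=O.Cl[C:8]#[CH:2]>>C[c:1]1[cH:4][cH:13][cH:6][cH:7][c:3]1C=O.Cl[CH:8]=[CH2:2]` along its path, from the bonds that change to the height of its barrier.

At the reactant end of the path stand two molecules. The first is a six-membered ring whose atoms run C1, C4, C13, C6, C7, C3 and back to C1. It is drawn with two double bonds, C1-C4 and C7-C3. C1 carries a methyl group and its neighbour C3 a formyl group. C13 and C6 are neighbouring ring carbons that each carry two hydrogens, and one of each pair is named here after its carbon: H13 on C13, H6 on C6. The second molecule is a two-carbon alkyne: C8 carries the chlorine, C2 carries a hydrogen, and a triple bond joins the two carbons.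

Comparing the two sides of the drawing, two bonds form and two break: H13-C13 breaks and C6-H6 breaks, while H13-C2 forms and H6-C8 forms. So H13 passes to C2 and H6 passes to C8. On the product side the ring is a benzene ring that keeps its methyl and formyl groups, and a double bond joins C2 and C8, with the chlorine still on C8. As drawn, from left to right, this step is a transfer of two hydrogens from a cyclohexadiene to an alkyne, drawn as one step. The drawing leaves open where the transition state lies and in what order the four bonds change.

Energies and bond orders now enter. What follows is electronic energy at B3LYP-D3(BJ)/def2-SVP in the gas phase, with each barrier counted from the complex of the two partners, wherever nothing else is named. Charges are IAO charges and bond orders are Wiberg bond orders in the IAO basis.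

Where on the path does the transition state lie? The transition state is reached at 44% of the stretch of the path in which the bonds change. The atoms to look at there are H13 and H6, with the four bonds that hold them. In the calculation, the point at 44% of the stretch of the path in which the bonds change has an electronic energy at B3LYP-D3(BJ)/def2-SVP in the gas phase of 26.9 kcal/mol above the complex of the two partners, with 1.58 Å for H13-C2 (bond order 0.27), 1.50 Å for H6-C8 (0.30), 1.23 Å for H13-C13 (0.65), 1.24 Å for C6-H6 (0.61). The climb to this point is the barrier of the step, a 26.9 kcal/mol barrier at B3LYP-D3(BJ)/def2-SVP in the gas phase, in electronic energy, above the complex of the two partners. Beside that figure stands a 36.4 kcal/mol barrier at ωB97M-V/def2-TZVP//B3LYP-D3(BJ)/def2-SVP in the gas phase, in electronic energy, above the complex of the two partners.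

How far have the four bonds changed at this point? At the transition state the four forming and breaking bonds stand, on average, at 31% of their change in bond order; under 40% counts as early and over 60% as late, so it is early; the per cent of the stretch measures something else, the place on the way.

Do H6-C8 and H13-C2 change together or one after the other? Along the path H6-C8 and H13-C2 change together. And the two bonds that break, C6-H6 and H13-C13? Along the path C6-H6 and H13-C13 change together. Where is each new bond half changed? H13-C2 is half changed at 53% of the stretch of the path in which the bonds change, and H6-C8 is half changed at 51% of that stretch. The path has a single stage.

Then the atoms to look at are C2 and C8 of the alkyne, and C13 and C6 of the ring. The point at 74% of the stretch of the path in which the bonds change has an electronic energy at B3LYP-D3(BJ)/def2-SVP in the gas phase of 13.7 kcal/mol below the complex of the two partners, with 1.10 Å for H13-C2 (bond order 0.83), 1.09 Å for H6-C8 (0.82), 1.73 Å for H13-C13 (0.10), 1.66 Å for C6-H6 (0.11). The path goes on beyond the point at 74% of that stretch: the energy there is still 49.4 kcal/mol above the minimum at the product end of the path. For the whole step the calculation finds a -63.1 kcal/mol reaction energy at B3LYP-D3(BJ)/def2-SVP in the gas phase, in electronic energy, between the minima at the two ends of the path.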